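Both paths start from one kind of molecule, a four-membered ring with a carbonyl group, and I write it down: `C[C@:6]1(Br)[CH:5]=[CH:2][C:9]1=O`. I read it atom by atom. C6 carries the methyl group and the bromine. C5 and C2 share the ring double bond. C9 carries the carbonyl oxygen and is bonded to C2 and to C6.

Now the step itself, as drawn: `C[C@:6]1(Br)[CH:5]=[CH:2][C:9]1=O>>C/[C:6](Br)=[CH:5]\[CH:2]=[C:9]=O`. I see one bond break, C9-C6. The ring opens, so the chain runs C6, C5, C2, C9. C5-C6 rises to a double bond. C9-C2 rises to a double bond. C2-C5 drops to a single bond. The methyl group and the bromine stay on C6, and the oxygen stays on C9.

The second path has the same bond changes, and I write it out too: `C[C@@:6]1(Br)[CH:5]=[CH:2][C:9]1=O>>C/[C:6](Br)=[CH:5]/[CH:2]=[C:9]=O`. So the fork lies in the name, not in the bonds. The drawn reactants differ in the stereo mark at C6 and are mirror images, but either enantiomer can take either path. The products differ at the new alkene: the E-alkene `C/C(Br)=C\C=C=O` on one path, the Z-alkene `C/C(Br)=C/C=C=O` on the other.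

That leaves me three open questions. How far has C9-C6 come at each transition state? How high is each barrier? What separates the two transition states?

I start with the breaking bond, and I need a yardstick for it: by bond order is meant the Wiberg bond order in the IAO basis, at B3LYP-D3(BJ)/def2-SVP. I take the E-alkene path now. C9-C6 stands at 61% of its change in bond order at the E-alkene transition state. Then I turn to the Z-alkene path. C9-C6 stands at 61% of its change in bond order at the Z-alkene transition state.

Next come the heights, and I fix the convention for them: unless something else is named, barriers are counted from the reactant at its lowest located minimum and given in electronic energy, in the gas phase, at ωB97M-V/def2-TZVP//B3LYP-D3(BJ)/def2-SVP. I set the two paths side by side. From the Z-alkene path to the E-alkene path the barrier in electronic energy above the reactant at its lowest located minimum at ωB97M-V/def2-TZVP//B3LYP-D3(BJ)/def2-SVP in the gas phase goes down by 5.6 kcal/mol, from 34.9 kcal/mol to 29.3 kcal/mol. I can now state the verdict on the pair. The E-alkene path is favoured over the Z-alkene path, of the paths computed.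

What separates the two transition states? I go back to the breaking bond and compare the two paths directly. The share of its change in bond order that C9-C6 has made at the Z-alkene transition state, 61%, and that at the E-alkene transition state, 61%, are about the same. And where does the saddle point stand along each path? The transition state is late in both paths.

I move on to the two ends of the step. How do the two reaction energies compare? The reaction energy in electronic energy between the reactant and the product, each at its lowest located minimum at ωB97M-V/def2-TZVP//B3LYP-D3(BJ)/def2-SVP in the gas phase on the Z-alkene path, -4.5 kcal/mol, is lower than that on the E-alkene path, -2.4 kcal/mol.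

One pair of barriers remains for me to read. The barrier in electronic energy above the reactant at its lowest located minimum at B3LYP-D3(BJ)/def2-SVP in the gas phase on the Z-alkene path, 31.8 kcal/mol, is higher than that on the E-alkene path, 26.1 kcal/mol.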